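`FC(F)(F)[C:3]#[CH:2].C[B:7](C)[Cl:4]`

Start with what sits at the reacting atoms. The alkyne is terminal: C2 carries one hydrogen, and C3, the internal alkyne carbon, carries the trifluoromethyl group. In the boron partner, B7 bears two methyl groups and Cl4, three substituents in all. The reaction as drawn: `FC(F)(F)[C:3]#[CH:2].C[B:7](C)[Cl:4]>>C[B:7](C)/[CH:2]=[C:3](/C(F)(F)F)[Cl:4]`. As drawn, from left to right, this step is a haloboration of an alkyne, boron and the halogen adding to one side over four centres. Which end gets what is the part to keep straight. B7 ends up on the terminal carbon: C2-B7 forms. Cl4 ends up on the carbon with the trifluoromethyl group: C3-Cl4 forms. B7-Cl4 breaks. C2-C3, a triple bond in the alkyne, is drawn as a double bond in the product. Boron is three-coordinate in the partner and three-coordinate again in the product, now with a carbon in place of the chlorine. The product is a chloroalkenylborane, with B7 and Cl4 cis across that double bond. On geometries from B3LYP-D3(BJ)/def2-SVP throughout: electronic energies in the gas phase, with barriers from the separated molecules. This step's barrier reads 19.0 kcal/mol at B3LYP-D3(BJ)/def2-SVP and 22.3 kcal/mol at ωB97M-V/def2-TZVP, a move by +3.3 kcal/mol. Among the 53 steps of its class computed alike the median move is +4.2 kcal/mol; between +2.6 kcal/mol and +4.9 kcal/mol lie eight of ten: this step lies inside that span. For a next step of this class computed alike, add the class's median to its barrier at B3LYP-D3(BJ)/def2-SVP and allow 1.6 kcal/mol either way for the barrier at ωB97M-V/def2-TZVP: eight of ten or more of the counted steps lay inside. With nothing added this step's barrier at B3LYP-D3(BJ)/def2-SVP lies 3.3 kcal/mol from the one at ωB97M-V/def2-TZVP; the class's median brings it to 23.2 kcal/mol, which is 0.9 kcal/mol off: within the allowance. This step is not among the 53 steps counted.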